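Start with what sits on and next to the reacting atoms, read straight off the drawing: `CC(=O)[C:2]1=[CH:10][C@:9]2(C(F)(F)F)[C:8](=O)[O:11][C@H:6]1[CH:5]=[CH:1]2>>O=[C:8]=[O:11].CC(=O)[c:2]1[cH:6][cH:5][cH:1][c:9](C(F)(F)F)[cH:10]1`. The step drawn here, read from left to right, is a retro-Diels-Alder loss of carbon dioxide from the bicyclic adduct of a 2-pyrone and an alkyne.

C9 carries the trifluoromethyl group and bears no hydrogen; its other three bonds go to C8, C1 and C10. C6 carries one hydrogen and is bonded to O11, C5 and C2. The acetyl group sits on C2, right next to C6, and C2 is double-bonded to C10, which has one hydrogen and joins C9. C1 and C5 each have one hydrogen and share the other drawn double bond. C8 carries a carbonyl oxygen and stands between C9 and O11: that is the ester unit, a lactone built into the bicycle.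

The skeleton is easy to lay out. C9 and C6 are the two bridgeheads, and three bridges of two atoms each connect them: C10 and C2, C1 and C5, C8 and O11. Any two bridges, with the bridgeheads, make a six-membered ring.

Two bonds break: C9-C8 and C6-O11, one at each end of the ester bridge. No new sigma bond appears anywhere in the drawing. O11-C8 rises to a double bond, and that bridge becomes carbon dioxide, with C8 now double-bonded to both of its oxygens. C9-C1, C9-C10, C5-C6 and C6-C2 gain double-bond character. C1-C5 and C10-C2, drawn double in the reactant, drop in bond order.

What is new in the other product is the benzene ring made of C2, C6, C5, C1, C9 and C10. The acetyl group on C2 and the trifluoromethyl group on C9 stand meta to each other, with C10 between them.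

Both barriers count from the reactant at its lowest located minimum, at B3LYP-D3(BJ)/def2-SVP, with geometries and harmonic frequencies of that level, as an ideal gas at 298.15 K and 1 atm; in this class one molecule passes through the saddle point. Added here are the changes in zero-point energy and thermal enthalpy and the entropy term, which is minus the temperature times the change in entropy. The barrier goes from 14.6 kcal/mol in electronic energy to 12.7 kcal/mol in free energy: by -1.9 kcal/mol. One molecule keeps its translation and nearly all its rotation: the entropy term alone comes to -0.3 kcal/mol. 163 reactions of the class are counted: their median correction is -1.9 kcal/mol, and four of five run from -2.2 kcal/mol to -1.5 kcal/mol; here it lies inside that range. A margin of 0.4 kcal/mol around the electronic barrier less 1.9 kcal/mol took in at least four in five of these reactions: keep it for a further reaction. 14.6 kcal/mol less 1.9 kcal/mol leaves 12.7 kcal/mol; computed: 12.7 kcal/mol; the gap, 0.0 kcal/mol, lies inside the margin.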